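The structures as drawn come first: `F/[CH:9]=[CH:6]/[CH:5]=[CH2:1].c1coc(C[CH:8]=[O:7])c1>>F[C@H:9]1[CH:6]=[CH:5][CH2:1][C@@H:8](Cc2ccco2)[O:7]1`. A fluorine sits on C9, one end of the diene, and C1 at the other end is a bare methylene end. The aldehyde carbon C8 carries one hydrogen, and a methylene group links it to a furan ring. O7 is the carbonyl oxygen. Two bonds must form, C1-C8 and C9-O7, and a six-membered ring closes. C5-C6 rises to a double bond, while C1-C5, C6-C9 and C8-O7 each drop to a single bond.

The step drawn here, read from left to right, is a hetero-Diels-Alder reaction of a diene with a heterodienophile.

What barrier should one expect from the drawing alone? The forecaster reasoned that the fluorine would raise the reactivity of the diene only a little. It reasoned that the aldehyde has no activating group and that no acid is there to polarize the carbonyl. The furan side chain should stay a remote spectator. The uncatalyzed barrier should therefore stand above that of an all-carbon case with an activated dienophile.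

And the energy of the whole step? The forecaster reasoned that two pi bonds become two sigma bonds as a ring closes. It expected less energy to be released than in the all-carbon version because the carbonyl pi bond should be strong. Fluorine and oxygen sharing C9 should deepen the well a little.

What has to be fixed before any of this can be tested? Unless the sentence names something else, read every energy as electronic energy at ωB97M-V/def2-TZVP on geometries from B3LYP-D3(BJ)/def2-SVP in the gas phase and every barrier as measured from the separated molecules.

How high, then, is the saddle point? The calculation places the step before a 19.6 kcal/mol barrier at ωB97M-V/def2-TZVP//B3LYP-D3(BJ)/def2-SVP in the gas phase, in electronic energy, above the separated molecules. The blind forecast of 26.0 kcal/mol for the barrier in electronic energy above the separated molecules at ωB97M-V/def2-TZVP//B3LYP-D3(BJ)/def2-SVP in the gas phase lies 6.4 kcal/mol over the calculated value.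

Is a bare electronic barrier the one number worth asking for? Zero-point energy enters next, and the climb comes to a 22.0 kcal/mol barrier at ωB97M-V/def2-TZVP//B3LYP-D3(BJ)/def2-SVP in the gas phase, in electronic energy with zero-point energy, above the separated molecules.

The enthalpy of activation is the enthalpy of the saddle point minus that of the separated molecules, the heat taken up on reaching it at constant pressure. For this step the calculation arrives at a 20.9 kcal/mol barrier at ωB97M-V/def2-TZVP//B3LYP-D3(BJ)/def2-SVP in the gas phase, in enthalpy, above the separated molecules.

Free energy is the next kind to ask about, and here the step faces a 35.5 kcal/mol barrier at ωB97M-V/def2-TZVP//B3LYP-D3(BJ)/def2-SVP in the gas phase, in free energy (harmonic, 1 atm), above the separated molecules. Does the treatment of the low modes matter? Treating them differently yields a 36.1 kcal/mol barrier at ωB97M-V/def2-TZVP//B3LYP-D3(BJ)/def2-SVP in the gas phase, in free energy (low modes after Grimme, 1 atm), above the separated molecules.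

And the standard state? Harmonic modes on the other standard state yield a 33.6 kcal/mol barrier at ωB97M-V/def2-TZVP//B3LYP-D3(BJ)/def2-SVP in the gas phase, in free energy (harmonic, 1 M), above the separated molecules. The low-mode treatment on that state yields a 34.2 kcal/mol barrier at ωB97M-V/def2-TZVP//B3LYP-D3(BJ)/def2-SVP in the gas phase, in free energy (low modes after Grimme, 1 M), above the separated molecules.

Where does the step lead? The path ends with a reaction energy of -34.4 kcal/mol at ωB97M-V/def2-TZVP//B3LYP-D3(BJ)/def2-SVP in the gas phase, in electronic energy, between the minima at the two ends of the path. The same minima show a reaction energy of -31.5 kcal/mol at B3LYP-D3(BJ)/def2-SVP in the gas phase, in electronic energy, between the minima at the two ends of the path. The two sides have a reaction energy of -37.3 kcal/mol at ωB97M-V/def2-TZVP//B3LYP-D3(BJ)/def2-SVP in the gas phase, in electronic energy, between the separate, relaxed molecules of the two sides. The blind forecast of -21.0 kcal/mol for the reaction energy in electronic energy between the separate, relaxed molecules of the two sides at ωB97M-V/def2-TZVP//B3LYP-D3(BJ)/def2-SVP in the gas phase lies 16.3 kcal/mol over the calculated value.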